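`C[C:3]1(C)[C:2](=O)[CH:9]=[C:8]1c1ccccc1F`

Which of the bonds among C2, C3, C8 and C9 have to be made, and which broken, in `C[C:3]1(C)[C:2](=O)[CH:9]=[C:8]1c1ccccc1F>>C[C:3](C)=[C:8](c1ccccc1F)[CH:9]=[C:2]=O`? The step drawn here, read from left to right, is an electrocyclic ring opening of a cyclobutenone to a vinylketene.

What does the reactant hold? Its four-membered ring runs from C2 to C3, from C3 to C8, from C8 to C9 and from C9 back to C2. C2 is the carbonyl carbon, with its oxygen held by a double bond. C3 is a saturated ring carbon and bears two methyl groups. C8 and C9 share the double bond of the ring. C8 bears a phenyl ring with a fluorine at the position next to the point of attachment, and C9 bears one hydrogen.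

Which bonds change? C2-C3 breaks, and it is the one bond lost outright. No new bond forms between atoms that stand apart in the reactant; the other three changes are changes of order. C2-C9 rises to a double bond. C8-C3 rises to a double bond. C9-C8 drops to a single bond.

What is new in the product, `C[C:3](C)=[C:8]([CH:9]=[C:2]=O)c1ccccc1F`? The four-membered ring is gone and the carbon skeleton is an open chain. C2 now has two neighbours, its oxygen and C9, with a double bond to each. That end of the chain is the ketene. C3 keeps both methyl groups and is now joined to C8 by a double bond.

Counted from the reactant at its lowest located minimum: electronic energies, gas phase, geometries from B3LYP-D3(BJ)/def2-SVP throughout.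

The barrier of this step: 29.0 kcal/mol at B3LYP/def2-SVP; 28.4 kcal/mol at B3LYP-D3(BJ)/def2-SVP; the move, -0.6 kcal/mol.

Among the 578 steps of its class computed alike the median move is -0.5 kcal/mol; between -1.3 kcal/mol and +0.1 kcal/mol lie eight of ten: this step lies inside that span.

A small median move, -0.5 kcal/mol: on a next step of this class computed alike allow for 0.8 kcal/mol around the barrier at B3LYP/def2-SVP with the median added: so near the sum came to the barrier at B3LYP-D3(BJ)/def2-SVP in eight of ten or more of these steps.

On this step itself 29.0 kcal/mol with the median added gives 28.5 kcal/mol, 0.1 kcal/mol from the 28.4 kcal/mol at B3LYP-D3(BJ)/def2-SVP: within that allowance.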